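Here is the compound to look at: `CCC[CH2:8][C@@H:9]1[C@H:2]([NH2:10])[CH2:6][CH2:3][N:1]([c:4]2cc3ccccc3c[cH:5]2)[CH2:7]1`. The source of geometries and energies is the neural network potential OrbMol v2. Begin at the far tip of the butyl chain and walk inward to C8, the last carbon of that chain, which is attached to ring carbon C9. Beside C9 sits C2, which carries the amino group through N10. Past C2 the ring runs on through C6 and C3 to the ring nitrogen N1, and C7 links N1 back to C9. N1 also carries a naphthalene, attached at C4, with C5 an aromatic carbon beside that point. No bond forms or breaks: this is a piperidine ring passing out of its chair. The atoms that move are the ring itself, C9-C7-N1-C3-C6-C2, with the butyl chain and the amino group riding on it and the naphthalene sitting on N1. Which way do the butyl chain and the amino group point at the start? C8 on C9 is equatorial and N10 on C2 is axial in the starting chair. Whether this chair is the lower of the two was not computed. The potential aims to copy ωB97M-V/def2-TZVPD. What shape does the ring reach at the far end of this step? The ring begins as a chair and finishes as a twist-boat. How deeply is the ring folded at each point? The total pucker of the ring is 0.57 Å in the chair, 0.57 Å at the transition state and 0.77 Å in the twist-boat. What does the nitrogen do as the ring moves? In the chair the sum of the three bond angles at N1 is about 345°, at the transition state 352°, in the twist-boat about 345°. And how does the naphthalene sit on N1 at the top of the path? The twist about N1-C4 (zero when flat) measures about 5° at the transition state. Numbers mean gas-phase electronic energy, measured from the first minimum. The ring passes over a saddle point 11.5 kcal/mol above the start. The path started from a single initial conformer. The end lies 6.1 kcal/mol above the start. The twist-boat faces a return barrier of 5.4 kcal/mol. The other chair lies beyond this step and was left out.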